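Student: When somebody quotes "the barrier" of a step, which number do they mean?

Tutor: Start with the bonds: in `CO[C:1](=O)[C@:6]1(C)[CH:2]=[CH:7][C:5](C)=[CH:4]1>>CO[C:1](=O)[C@H:2]1[C:6](C)=[CH:4][C:5](C)=[CH:7]1`, C1-C2 forms and C1-C6 breaks. The ester carbon C1 starts on C6, the ring carbon that also carries a methyl group, and ends on the neighbouring ring carbon C2, which carries a hydrogen. Around the ring, C2-C7 and C5-C4 each drop to a single bond, and C6-C4 and C7-C5 each rise to a double bond. As drawn, from left to right, this step is a [1,5]-sigmatropic shift of an acyl group around a cyclopentadiene ring.

Between those two structures lies one saddle point. How high is it? Is that height a single number, or does it depend on what we count as energy? Each value that comes now belongs to that same saddle point, so the question each time is which energy is being quoted.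

We need a starting convention: unless something else is named, barriers are counted from the reactant at its lowest located minimum and given in electronic energy, in the gas phase, at ωB97M-V/def2-TZVP//B3LYP-D3(BJ)/def2-SVP. For this step the calculation gives a barrier of 30.8 kcal/mol at ωB97M-V/def2-TZVP//B3LYP-D3(BJ)/def2-SVP in the gas phase, in electronic energy, above the reactant at its lowest located minimum.

Zero-point energy is the vibrational energy that a molecule keeps even at absolute zero. Counting that energy in, the step has a barrier of 29.4 kcal/mol at ωB97M-V/def2-TZVP//B3LYP-D3(BJ)/def2-SVP in the gas phase, in electronic energy with zero-point energy, above the reactant at its lowest located minimum. Enthalpy is the next stop, with a barrier of 29.3 kcal/mol at ωB97M-V/def2-TZVP//B3LYP-D3(BJ)/def2-SVP in the gas phase, in enthalpy, above the reactant at its lowest located minimum. Free energy comes after it, and the first value is a barrier of 30.2 kcal/mol at ωB97M-V/def2-TZVP//B3LYP-D3(BJ)/def2-SVP in the gas phase, in free energy (harmonic, 1 atm), above the reactant at its lowest located minimum. The low modes can be treated in a second way, which gives a barrier of 29.7 kcal/mol at ωB97M-V/def2-TZVP//B3LYP-D3(BJ)/def2-SVP in the gas phase, in free energy (low modes after Grimme, 1 atm), above the reactant at its lowest located minimum.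

The standard state is the last choice. The harmonic route then gives a barrier of 30.2 kcal/mol at ωB97M-V/def2-TZVP//B3LYP-D3(BJ)/def2-SVP in the gas phase, in free energy (harmonic, 1 M), above the reactant at its lowest located minimum. The route with the treated low modes gives a barrier of 29.7 kcal/mol at ωB97M-V/def2-TZVP//B3LYP-D3(BJ)/def2-SVP in the gas phase, in free energy (low modes after Grimme, 1 M), above the reactant at its lowest located minimum.

Where does the step lead? The step ends with a -2.6 kcal/mol reaction energy at ωB97M-V/def2-TZVP//B3LYP-D3(BJ)/def2-SVP in the gas phase, in electronic energy, between the minima at the two ends of the path. The calculation also reports a -3.5 kcal/mol reaction energy at B3LYP-D3(BJ)/def2-SVP in the gas phase, in electronic energy, between the minima at the two ends of the path.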